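Start at the reactant end of the path, before any bond has started to change. The step runs from one molecule to two: `CCOC(=O)[C:9]1=[CH:8][CH2:6][C:1](=[O:5])[C@@H:7]1C>>CCOC(=O)/[C:9]([CH:8]=[CH2:6])=[CH:7]\C.[C-:1]#[O+:5]`. The step drawn here, read from left to right, is a cheletropic loss of carbon monoxide from a cyclic ketone to a diene.

What is the starting molecule? It is a ring of five carbon atoms, running C1, C6, C8, C9, C7 and closing through the bond from C7 back to C1. C1 is the ketone carbon and holds O5 by a double bond. C6 is a methylene group. C8 carries one hydrogen and is joined to C9 by the one carbon-carbon double bond of the ring. That settles the skeleton: a cyclic ketone with a double bond in the ring, on the far side of C6 from the carbonyl carbon.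

What comes out at the other end? One product is carbon monoxide, made of C1 and O5 and nothing else, drawn with a triple bond, a negative formal charge on carbon and a positive one on oxygen. The other product is an open chain of four labelled carbons, C6, C8, C9 and C7. C6 is now a terminal methylene group, and the chain is a diene with its double bonds at the two ends.

Which bonds have to change between these structures? Two bonds break, C6-C1 and C7-C1, and both of them end at the ketone carbon. Their loss opens the ring and releases C1 with O5 attached. No bond forms between atoms that were unbonded in the reactant. The rest is a change of order among bonds already present. C6-C8 rises to a double bond, and so does C9-C7, while C8-C9 drops to a single bond. C1-O5 goes from the double bond drawn in the ketone to the triple bond drawn in carbon monoxide.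

What do the reacting atoms bear? The two carbons that part from C1 differ as drawn. C6 carries two hydrogens. C7 carries one hydrogen and a methyl group, and it is a stereocentre in the reactant. C9, the neighbour of C7, bears the ethyl ester group through the ester's carbonyl carbon and has no hydrogen. C8 has one hydrogen and no other substituent. The methyl group stays on C7 and the ester group stays on C9 through the whole step.

At B3LYP-D3(BJ)/def2-SVP in the gas phase: electronic energies, counted from the minimum at the reactant end of the path; a bond's progress is the share made of its change in Wiberg bond order between the path's two ends. This step's barrier is 51.6 kcal/mol and its reaction energy +29.1 kcal/mol. The saddle point in numbers: C6-C1 2.20 Å (bond order 0.35) and C7-C1 2.06 Å (bond order 0.43).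

The 333 steps of its class, computed alike, have a median of 58% for how far the two breaking bonds have come at the saddle point, and eight of ten lie between 56% and 60%; here it is 59% on the mean: this step lies at the upper edge of that span, within a point of its end. Cut in two at their median reaction energy, +28.4 kcal/mol, these steps stand so: the less uphill half has its saddle points at a median of 57%, the other half at 58%: within a point of each other: in this class the two halves do not part; this step is of the more uphill half. Its class beside two others computed alike, in the order of their median reaction energies; each gives that median and the median of how far the bonds have come at the saddle points: 67 steps of the kind a diimide reduction of an alkyne: -89.5 kcal/mol, 15%; 195 steps of the kind a rearrangement of an isocyanide to a nitrile: -19.3 kcal/mol, 61%; this step's own class, 333 steps: +28.4 kcal/mol, 58%. Within 2 points of the median of this step's class: there lie eight of ten or more of its steps, and so much a next step of the class has to allow for.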